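Reading the drawing alone: a carbon with two hydroxyl groups, bonded to a carbon with an amino and a hydroxyl group, and an aldehyde one methylene along: `N[CH:7](O)[C:2](O)(C[CH:5]=[O:3])[OH:6]>>N[CH:7](O)[CH:5](C[C:2](O)=[O:6])[OH:3]`. The steps of one class all share one pattern of changing bonds between the same elements; in this step a carbon-carbon bond forms, a hydrogen-oxygen bond forms, a carbon-carbon bond breaks, a hydrogen-oxygen bond breaks, a carbon-oxygen single bond becomes a double bond and a carbon-oxygen double bond becomes a single bond; the members are steps that start from one molecule, taken from two public data sets and computed anew. The class takes in which changing bonds share an atom and leaves out all else in a structure; in size the members go up to 10 non-hydrogen atoms. The reactant is an open chain of four carbons. C7 at one end carries the amino group, a hydroxyl group and one hydrogen. C2 is bonded to C7 and to the methylene carbon, and it carries two hydroxyl groups, one of them O6-H6. C5 at the other end is the aldehyde carbon, double-bonded to O3. Two bonds form and two break. On the carbon side, C7-C2 breaks and C7-C5 forms. On the hydrogen side, O6-H6 breaks and O3-H6 forms. C2-O6 rises to a double bond, and C5-O3 drops to a single bond. At the saddle point the reacting atoms C2, O6, H6, O3, C5 and C7 form a ring of six atoms. What's new in the product: C2 is now the carbon of a carboxylic acid group, double-bonded to O6, and C5 bears C7, the hydroxyl group O3-H6 and one hydrogen. The two barriers are taken from the minimum at the reactant end of the path; one level serves throughout, B3LYP-D3(BJ)/def2-SVP in the gas phase, for geometries and harmonic frequencies too; in this class one molecule passes through the saddle point. At absolute zero the vibrations still hold energy, the zero-point energy; its change up to the saddle point corrects the electronic barrier. With zero-point energy the barrier of this step reads 55.5 kcal/mol, in electronic energy 57.8 kcal/mol: they differ by the correction, -2.3 kcal/mol. -3.3 kcal/mol is the median correction over 162 of the class's steps, and -4.6 kcal/mol to -2.2 kcal/mol holds four in five of them; the step told here lies inside that range. With only the electronic barrier of a further step in hand: take off 3.3 kcal/mol, keep 1.3 kcal/mol as margin; at least four of five counted steps lay inside. Here: 54.5 kcal/mol with the median correction, 55.5 kcal/mol by the calculation: 1.0 kcal/mol apart, inside the margin. With the geometries unchanged, a better level, ωB97M-V/def2-TZVP, gives this step an electronic barrier of 64.9 kcal/mol.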